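Of the two bonds that close the ring in this step, which one changes first along the path? The step is drawn as `FC(F)[C:4]#[N+:5][S-:3].CN(C)[C:6]#[N:8]>>CN(C)[c:6]1[s:3][n:5][c:4](C(F)F)[n:8]1`. As drawn, from left to right, this step is a 1,3-dipolar cycloaddition of a nitrile sulfide to a nitrile. Partner A is `FC(F)[C:4]#[N+:5][S-:3]`, which bears S3, C4 and N5, and partner B is `CN(C)[C:6]#[N:8]`, which bears C6 and N8. In partner A a chain of three atoms runs from S3 through N5 to C4, and C4 carries the difluoromethyl group. In partner B the dimethylamino group stands on C6, and C6 is joined to the terminal N8 by a triple bond. The product holds a five-membered ring. Two bonds form to make it, C4-N8 and S3-C6, so each end of the chain in partner A must find its own end of partner B. C4-N5 and N8-C6 are drawn as triple bonds in the partners and become bonds of the ring. Several questions are open. How far apart are the reacting atoms at the saddle point, how far has each bond come, which partner gives electrons, and what does the climb cost?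

The optimised structure of the transition state has 1.90 Å for C4-N8 and 3.04 Å for S3-C6 at the transition state. The finished ring has a C4-N8 distance of 1.36 Å at the product end of the path and an S3-C6 distance of 1.77 Å. Following the bonds themselves takes a measure of their own: by bond order is meant the Wiberg bond order in the IAO basis, by charge the IAO charge, at B3LYP-D3(BJ)/def2-SVP. The two forming bonds show a bond order of 0.39 for C4-N8 at the transition state and a bond order of 0.13 for S3-C6. The two bonds drawn as triple in the partners stand at a bond order of 2.16 for C4-N5 and a bond order of 2.47 for N8-C6. Measured against the whole path, C4-N8 has made 31% of its change in bond order, and S3-C6 has made 12% of its change in bond order. Where does this point lie between the two ends? The transition state is early, and the two forming bonds have made 22% of their change in bond order on average at the transition state. Does the path pass through a separate stage for each bond? Along the path the bonds change in one stage, and along the path C4-N8 changes before S3-C6.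

Which partner gives electrons? Partner B has given up 0.17 e of charge at the transition state, and partner A has taken up 0.17 e of charge at the transition state. The frontier orbitals of the separate partners are the next thing to compare: the gap from the HOMO of partner A to the LUMO of partner B at B3LYP-D3(BJ)/def2-SVP, 7.6 eV, is larger than the gap from the HOMO of partner B to the LUMO of partner A at B3LYP-D3(BJ)/def2-SVP, 5.2 eV.

The cost remains. The energies follow one convention: energies are given in electronic energy with zero-point energy at PBE0-D3(BJ)/def2-TZVP//B3LYP-D3(BJ)/def2-SVP in the gas phase, unless something else is named, and a barrier is counted from the separated molecules. Bending each partner into shape has a price of its own, and the electronic distortion energy of partner A at B3LYP-D3(BJ)/def2-SVP in the gas phase, 15.8 kcal/mol, is larger than that of partner B, 2.2 kcal/mol. Once distorted, the partners meet with an electronic interaction energy of -19.4 kcal/mol between the two distorted partners at the transition state at B3LYP-D3(BJ)/def2-SVP in the gas phase. How high is the step? The calculation gives a 1.7 kcal/mol barrier in electronic energy with zero-point energy above the separated molecules at PBE0-D3(BJ)/def2-TZVP//B3LYP-D3(BJ)/def2-SVP in the gas phase. The same saddle point carries an 11.3 kcal/mol barrier in electronic energy with zero-point energy above the complex of the two partners at PBE0-D3(BJ)/def2-TZVP//B3LYP-D3(BJ)/def2-SVP in the gas phase. Where does the step end? The ring closure finishes with a reaction energy in electronic energy with zero-point energy between the separate, relaxed molecules of the two sides at PBE0-D3(BJ)/def2-TZVP//B3LYP-D3(BJ)/def2-SVP in the gas phase that comes to -73.2 kcal/mol.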